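Let us read the two drawings as they stand. In `CO[B:9](OC)[CH2:4][CH:3]=[CH2:2]` the boron B9 carries two methoxy groups and the methylene carbon C4, which is joined to C3, and C3 is doubly bonded to the terminal carbon C2. In `C[CH:6]=[O:5]` the carbonyl carbon C6 bears a methyl group, a hydrogen and the oxygen O5. On the way to `CO[B:9](OC)[O:5][C@H:6](C)[CH2:2][CH:3]=[CH2:4]` the bonds C2-C6 and B9-O5 form and C4-B9 breaks. C3-C4 rises to a double bond, while C2-C3 and O5-C6 each drop to a single bond. The six reacting atoms close a ring at the transition state, and here we look at its boat shape.

What would one guess from the drawings alone? The forecaster reasoned that a boat ring should cost more than a chair ring. It thought the methyl group and the allyl part would be eclipsed, and it thought the groups on boron would come close to the allyl hydrogens. For the reaction energy the forecaster argued that trading a carbon-boron bond and a carbonyl double bond for a boron-oxygen bond and a carbon-carbon single bond should release much energy. It expected the two methoxy groups already on boron to temper that gain.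

Now we need a convention: energies are given in electronic energy at ωB97M-V/def2-TZVP//B3LYP-D3(BJ)/def2-SVP in the gas phase, unless something else is named, and a barrier is counted from the separated molecules. For this boat saddle point the calculation gives a 12.0 kcal/mol barrier in electronic energy above the separated molecules at ωB97M-V/def2-TZVP//B3LYP-D3(BJ)/def2-SVP in the gas phase. On the height of the climb, the blind forecast of 17.0 kcal/mol for the barrier in electronic energy above the separated molecules at ωB97M-V/def2-TZVP//B3LYP-D3(BJ)/def2-SVP in the gas phase came out 5.0 kcal/mol too high. For the whole step the calculation gives a reaction energy of -44.0 kcal/mol in electronic energy between the separate, relaxed molecules of the two sides at ωB97M-V/def2-TZVP//B3LYP-D3(BJ)/def2-SVP in the gas phase. On that count, the blind forecast of -24.0 kcal/mol for the reaction energy in electronic energy between the separate, relaxed molecules of the two sides at ωB97M-V/def2-TZVP//B3LYP-D3(BJ)/def2-SVP in the gas phase came out 20.0 kcal/mol too high.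

From where do we count? The two partners can meet in a complex, and from there the calculation gives a 16.9 kcal/mol barrier in electronic energy above the complex of the two partners at ωB97M-V/def2-TZVP//B3LYP-D3(BJ)/def2-SVP in the gas phase.

Then the level of theory, with the geometry kept as it is: the same saddle point gives a barrier in electronic energy above the separated molecules in the gas phase of 6.1 kcal/mol at B3LYP-D3(BJ)/def2-SVP, 6.4 kcal/mol at ωB97M-V/def2-SVP, 9.6 kcal/mol at ωB97X-D/def2-SVP and 12.0 kcal/mol at ωB97M-V/def2-TZVP. Against the level of the geometry itself, going from B3LYP-D3(BJ)/def2-SVP to ωB97M-V/def2-SVP//B3LYP-D3(BJ)/def2-SVP, in electronic energy in the gas phase, moves the barrier by 0.3 kcal/mol, which counts as about the same. For the other functional, going from B3LYP-D3(BJ)/def2-SVP to ωB97X-D/def2-SVP//B3LYP-D3(BJ)/def2-SVP, in electronic energy in the gas phase, raises the barrier by 3.6 kcal/mol.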